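`C=C(N)/[CH:7]=[CH:5]/[NH:9]CO`

Look at the ring of three atoms in which the bonds change at the saddle point: N9, C5 and C7. Let us read the step from its structures, `C=C(N)/[CH:7]=[CH:5]/[NH:9]CO>>C=C(N)[C@H:7]1[CH-:5][N@H+:9]1CO`. In the reactant `C=C(N)/[CH:7]=[CH:5]/[NH:9]CO` you see a chain: C7 is joined to C5 by a double bond, and C5 carries the nitrogen N9, which in turn bears a hydrogen and a hydroxymethyl group. On the other side, C7 is attached to a carbon that holds an amino group and a terminal methylene end. What has to happen to reach `C=C(N)[C@H:7]1[CH-:5][N@H+:9]1CO`? One bond is new, N9-C7 forms, and with it the chain is tied into a small ring. The bond C5-C7 drops to a single bond. Now look at the formal charges in the drawing of the product. N9 has four partners and is written with a positive charge, and C5, left with three, is written with a negative charge. The reactant is drawn with no formal charge at all.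

So you have a neutral chain on one side and a charge-separated ring on the other. Which questions are open? How high is the barrier for closing that ring? How high does the product lie above the reactant? And how much does the answer move when the level of theory changes?

Before any energy comes in, you need the convention: unless something else is named, an energy here is an electronic energy at B3LYP-D3(BJ)/def2-SVP in the gas phase, and a barrier is counted from the minimum at the reactant end of the path. That level is also the one at which the saddle point and the two minima next to it were optimised; every other level is a single point on those geometries.

How high is the climb at the geometry's own level? The calculation gives a barrier of 80.8 kcal/mol in electronic energy above the minimum at the reactant end of the path at B3LYP-D3(BJ)/def2-SVP in the gas phase. And where does the path end? For the product side it gives a reaction energy of 69.8 kcal/mol in electronic energy between the minima at the two ends of the path at B3LYP-D3(BJ)/def2-SVP in the gas phase.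

Now take the dispersion term away and keep the functional and the basis set. The calculation then gives a barrier of 82.5 kcal/mol in electronic energy above the minimum at the reactant end of the path at B3LYP/def2-SVP//B3LYP-D3(BJ)/def2-SVP in the gas phase, and a reaction energy of 71.9 kcal/mol in electronic energy between the minima at the two ends of the path at B3LYP/def2-SVP//B3LYP-D3(BJ)/def2-SVP in the gas phase. What does the term do to the barrier? Here at B3LYP-D3(BJ)/def2-SVP, in electronic energy, the D3(BJ) dispersion term lowers the barrier, counted from the minimum at the reactant end of the path, by 1.6 kcal/mol.

Next you change the functional and the basis set. The single points yield a barrier of 80.4 kcal/mol in electronic energy above the minimum at the reactant end of the path at M06-2X/def2-TZVP//B3LYP-D3(BJ)/def2-SVP in the gas phase. Beside it stands a reaction energy of 64.8 kcal/mol in electronic energy between the minima at the two ends of the path at M06-2X/def2-TZVP//B3LYP-D3(BJ)/def2-SVP in the gas phase. How does that compare with the starting value? The calculation finds that going from B3LYP-D3(BJ)/def2-SVP to M06-2X/def2-TZVP//B3LYP-D3(BJ)/def2-SVP, in electronic energy in the gas phase, moves the barrier, counted from the minimum at the reactant end of the path, by 0.5 kcal/mol, which counts as about the same.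

One functional remains. With it the calculation gives a barrier of 79.3 kcal/mol in electronic energy above the minimum at the reactant end of the path at ωB97M-V/def2-TZVP//B3LYP-D3(BJ)/def2-SVP in the gas phase, along with a reaction energy of 64.9 kcal/mol in electronic energy between the minima at the two ends of the path at ωB97M-V/def2-TZVP//B3LYP-D3(BJ)/def2-SVP in the gas phase. As for the shift, going from B3LYP-D3(BJ)/def2-SVP to ωB97M-V/def2-TZVP//B3LYP-D3(BJ)/def2-SVP, in electronic energy in the gas phase, lowers the barrier, counted from the minimum at the reactant end of the path, by 1.6 kcal/mol.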